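`C/[N:6]=[CH:1]/[N-:7][N+:3]#[C:9]c1cccc(F)c1`

A methyl group on N6 and a meta-fluorophenyl group on C9 mark the two ends of the chain in `C/[N:6]=[CH:1]/[N-:7][N+:3]#[C:9]c1cccc(F)c1>>C[n:6]1[cH:1][n:7][n:3][c:9]1-c1cccc(F)c1`. The step drawn here, read from left to right, is a ring closure of an N-imidoyl nitrile imine to a 4H-1,2,4-triazole.

What joins these two ends in the reactant? The chain runs N6, C1, N7, N3, C9. N6 is doubly bonded to C1, and C1 carries a hydrogen. N7 bears the formal negative charge and N3 the formal positive charge, and N3 is triply bonded to C9.

Which bonds change? The new bond is C9-N6, formed between the two ends of the chain. In the drawn bonding of the product, C1-N6 drops to a single bond, N7-C1 rises to a double bond, and C9-N3 drops from a triple to a double bond.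

What is new in the product? It has a neutral five-membered ring, and both formal charges are gone. N6 now bears three bonds to carbon: to its methyl group, to C1 and to C9. C9 now bears its aryl group and two ring nitrogens.

On geometries from B3LYP-D3(BJ)/def2-SVP throughout: electronic energies in the gas phase, with barriers from the reactant at its lowest located minimum. This step's barrier is 7.5 kcal/mol at B3LYP/def2-SVP and 5.9 kcal/mol at B3LYP-D3(BJ)/def2-SVP: it moves by -1.6 kcal/mol. Computed alike, 65 steps of its class show a median move of -1.5 kcal/mol; eight of ten of those steps lie between -1.7 kcal/mol and -1.1 kcal/mol: this step lies inside that span. For a next step computed alike expect the barrier at B3LYP-D3(BJ)/def2-SVP within 0.4 kcal/mol of its barrier at B3LYP/def2-SVP plus the class's median: among the steps counted the allowance covered eight of ten or more. Left as they are, this step's two barriers are 1.6 kcal/mol apart; once the median is added the distance is 0.1 kcal/mol (the sum: 6.0 kcal/mol): within the allowance. This step is one of the 65 steps counted.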